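`Fc1ccccc1C[S@@H+:8][SiH2-:5]`

As drawn, the sulfur atom S8 carries three groups: a benzyl methylene whose ring bears a fluorine on the carbon next to the point of attachment, the silicon atom Si5, and the hydrogen H8. S8 bears a formal positive charge. Si5 bears a formal negative charge and two hydrogens of its own. The reaction is `Fc1ccccc1C[S@@H+:8][SiH2-:5]>>Fc1ccccc1C[S:8][SiH3:5]`. As drawn, from left to right, this step is a shift of a hydrogen from sulfur to silicon in the Lewis adduct of a silylene with a single thiol molecule, the second half of the insertion into the S-H bond, computed in the gas phase.

Reading the two sides against each other, S8-H8 breaks and Si5-H8 forms. S8 and Si5 are bonded to each other on both sides, and the product shows neither formal charge. Sulfur ends with the benzyl carbon and Si5 as its two neighbours, while silicon ends with three hydrogens. The aromatic ring, its fluorine and the methylene are drawn alike on both sides.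

The saddle point of this shift and the minima on both sides were optimised at B3LYP-D3(BJ)/def2-SVP, and every other level here is a single point on those geometries. How high is the barrier between these two structures? How far does that number differ from level to level? What reaction energy separates the two ends of the step? The level is B3LYP-D3(BJ)/def2-SVP in the gas phase, the energies are given in electronic energy and a barrier is counted from the reactant at its lowest located minimum, unless something else is named.

The other levels are taken in this order: B3LYP/def2-SVP, M06-2X/def2-TZVP, ωB97X-D/def2-SVP and ωB97X-D/def2-TZVP. The opening level in that order has the basis set of the geometry's level. Set against B3LYP-D3(BJ)/def2-SVP, B3LYP/def2-SVP//B3LYP-D3(BJ)/def2-SVP moves the barrier, counted from the reactant at its lowest located minimum, by 0.8 kcal/mol: the two values count as about the same; both barriers are in electronic energy in the gas phase. The second level has a name of its own in both parts. Set against B3LYP-D3(BJ)/def2-SVP, M06-2X/def2-TZVP//B3LYP-D3(BJ)/def2-SVP raises the barrier, counted from the reactant at its lowest located minimum, by 3.0 kcal/mol; both barriers are in electronic energy in the gas phase. The third returns to the basis set of the geometry's level. Set against B3LYP-D3(BJ)/def2-SVP, ωB97X-D/def2-SVP//B3LYP-D3(BJ)/def2-SVP raises the barrier, counted from the reactant at its lowest located minimum, by 1.7 kcal/mol; both barriers are in electronic energy in the gas phase. The fourth joins the functional of the third to the basis set of the second. Set against B3LYP-D3(BJ)/def2-SVP, ωB97X-D/def2-TZVP//B3LYP-D3(BJ)/def2-SVP raises the barrier, counted from the reactant at its lowest located minimum, by 3.1 kcal/mol; both barriers are in electronic energy in the gas phase.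

Now the barriers themselves, with the geometry's own level at the head of the same order. With the saddle point and the minima on both sides kept as optimised at B3LYP-D3(BJ)/def2-SVP, the barrier in electronic energy above the reactant at its lowest located minimum in the gas phase comes to 17.1 kcal/mol at B3LYP-D3(BJ)/def2-SVP, 16.3 kcal/mol at B3LYP/def2-SVP, 20.1 kcal/mol at M06-2X/def2-TZVP, 18.8 kcal/mol at ωB97X-D/def2-SVP and 20.2 kcal/mol at ωB97X-D/def2-TZVP.

Now the far end of the path, where the former H8 stands on Si5. The calculation arrives at a -43.0 kcal/mol reaction energy in electronic energy between the reactant and the product, each at its lowest located minimum at B3LYP-D3(BJ)/def2-SVP in the gas phase. Next in the order comes a -43.9 kcal/mol reaction energy in electronic energy between the reactant and the product, each at its lowest located minimum at B3LYP/def2-SVP//B3LYP-D3(BJ)/def2-SVP in the gas phase. The second of the other levels yields a -45.1 kcal/mol reaction energy in electronic energy between the reactant and the product, each at its lowest located minimum at M06-2X/def2-TZVP//B3LYP-D3(BJ)/def2-SVP in the gas phase. The third yields a -46.1 kcal/mol reaction energy in electronic energy between the reactant and the product, each at its lowest located minimum at ωB97X-D/def2-SVP//B3LYP-D3(BJ)/def2-SVP in the gas phase. The fourth closes the series with a -46.0 kcal/mol reaction energy in electronic energy between the reactant and the product, each at its lowest located minimum at ωB97X-D/def2-TZVP//B3LYP-D3(BJ)/def2-SVP in the gas phase.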